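The ring of `C[n:4]1[n:6][n:9][c:3](CC(F)F)[n:1]1` carries two groups: a methyl group on N4 and a difluoroethyl chain on C3. The chain is attached through its methylene carbon, and its outer carbon holds both fluorines. This is a tetrazole, a five-membered ring of four nitrogens and one carbon. Going round it, N4 is bonded to N6 and N1, N6 to N9, N9 to C3, and C3 to N1. So N1 stands between the two substituted atoms, and N6 and N9 form the opposite edge of the ring. None of N1, N6 or N9 carries a substituent.

The whole step as drawn: `C[n:4]1[n:6][n:9][c:3](CC(F)F)[n:1]1>>C[N-:4][N+:1]#[C:3]CC(F)F.[N:6]#[N:9]`.

Reading across the arrow, N6 and N9 leave as molecular nitrogen, `[N:6]#[N:9]`. Two ring bonds must break for that: C3-N9 and N4-N6. Each of them lies at a substituted atom, C3-N9 at the carbon with the chain and N4-N6 at the nitrogen with the methyl group. No new bond joins atoms that were apart in the ring, and each group stays on its own atom.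

What remains is the open chain `C[N-:4][N+:1]#[C:3]CC(F)F`: the methyl group on N4, then N1, then C3, then the difluoroethyl chain. In the ring C3 has three neighbours: N1, N9 and the methylene carbon. In the open chain it has two, N1 and the methylene carbon. N4 goes the same way, from N1, N6 and the methyl carbon to N1 and the methyl carbon alone. The chain is drawn with a negative charge on N4, a positive charge on N1 and a triple bond for C3-N1. N6-N9 is drawn as a triple bond too, in the departing molecule.

So the question for this break-up of the ring is how high its barrier stands.

No structure was relaxed in a solvent: each number there rests on single points at the gas-phase geometries and is set against the gas phase; energies are electronic, at B3LYP-D3(BJ)/def2-SVP, the barrier counted from the minimum at the reactant end of the path; 0.5 kcal/mol or less counts as about the same. The calculation gives the step a barrier of 45.6 kcal/mol in the gas phase. In the conductor-like model acetonitrile raises the barrier by 2.8 kcal/mol and toluene raises it by 1.6 kcal/mol. In SMD acetonitrile raises the barrier by 3.5 kcal/mol and toluene raises it by 2.1 kcal/mol. For acetonitrile SMD leaves the barrier 0.7 kcal/mol above the conductor-like model's, the larger of the two gaps between the models. The charges are IAO charges. The labelled atoms are, as drawn, the ring atoms N1, C3, N4, N6 and N9, and the bonds that change at them are C3-N9 and N4-N6, which break, and C3-N1 and N6-N9, which are drawn as triple bonds in the products. At the transition state the labelled atoms bear 0.54 e less charge, signs aside, than at the reactant end of the path. Take 100 steps computed alike whose labelled atoms bear over 0.10 e less charge, signs aside, at the transition state: acetonitrile in the conductor-like model lowers the barrier in 31 of them, leaves it about the same in 35 and raises it in 34; this step is among the 34 with the higher barrier; in SMD acetonitrile raises this step's barrier.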